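`COC(=O)c1ccc([SiH2:6][C:3](C)=[O:5])cc1`

Si6-O5 has to be made and Si6-C3 has to be broken in the reaction `COC(=O)c1ccc([SiH2:6][C:3](C)=[O:5])cc1>>COC(=O)c1ccc([SiH2:6][O:5][C:3]C)cc1`. The step drawn here, read from left to right, is a 1,2-shift of silicon from carbon to oxygen in an acylsilane. The reactant is a neutral molecule built on a benzene ring of six carbons that carries two substituents in para relation. One substituent is a methyl ester, attached to the ring through its carbonyl carbon; none of its atoms bears a label, and none of its bonds changes in this step. The other substituent is the silyl group of Si6, joined to the ring by a silicon-carbon bond. Si6 has four neighbours: that ring carbon, two hydrogens and C3. C3 has three neighbours: Si6, a methyl group and O5, to which it is double-bonded. O5 is terminal, bonded to C3 alone. Si6 and O5 are both attached to C3 and have no bond to each other in the reactant, so the new bond links two neighbours of one atom. Three bonds are involved: Si6-O5 forms, Si6-C3 breaks, and C3-O5 drops to a single bond. In the product, O5 bridges Si6 and C3. Si6 bears O5, the ring carbon and its two hydrogens, while C3 is a carbene centre, drawn uncharged, with two bonds, one to O5 and one to the methyl group. Both barriers are electronic energies in the gas phase, counted from the reactant at its lowest located minimum, on geometries from B3LYP-D3(BJ)/def2-SVP. The barrier of this step: 35.0 kcal/mol at B3LYP-D3(BJ)/def2-SVP; 27.3 kcal/mol at ωB97M-V/def2-TZVP; the move, -7.7 kcal/mol. The class's own record, 81 steps computed alike: a median move of -7.1 kcal/mol, eight of ten from -7.7 kcal/mol to -6.7 kcal/mol: this step lies at the lower edge of that span. The barrier at B3LYP-D3(BJ)/def2-SVP with the class's median added came within 0.6 kcal/mol of the barrier at ωB97M-V/def2-TZVP in eight of ten or more of these steps: allow for as much on a next step of the class. For this step the sum is 27.9 kcal/mol and the barrier at ωB97M-V/def2-TZVP 27.3 kcal/mol: 0.6 kcal/mol apart, within the allowance; with nothing added the two barriers lie 7.7 kcal/mol apart; this step is itself among the 81 steps counted.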